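`[Au+:5]<-1(<-[C:7](C)#[C:3]1c1c([NH2:1])c(ccc1)C(C)(C)C(Nc1ccc(S(=O)(C)=O)cc1)=[O:4])<-[C:6]1N(C(C)C)C=CN1C(C)C`

The organic partner is an aniline whose ring carries a propynyl group beside the amine nitrogen N1, and the alkyne C3-C7 of that group sits on the gold atom Au5. On the other side of N1, the ring holds a dimethyl-substituted carbon that bears an amide. The carbonyl oxygen of that amide is O4, and its nitrogen carries a phenyl ring with a methylsulfonyl group. Here is the step: `[Au+:5]<-1(<-[C:7](C)#[C:3]1c1c([NH2:1])c(ccc1)C(C)(C)C(Nc1ccc(S(=O)(C)=O)cc1)=[O:4])<-[C:6]1N(C(C)C)C=CN1C(C)C>>[Au:5](<-[C:6]1N(C=CN1C(C)C)C(C)C)[C:3]1c2c([NH2+:1][C:7]=1C)c(C(C)(C)C(Nc1ccc(cc1)S(C)(=O)=O)=[O:4])ccc2`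

OrbMol v2 (a neural network potential) yielded the energies and structures. An arrow shows a ligand atom that lends electrons to the metal, and neighbouring carbons with arrows are held side-on as one unit. What sits on Au5? The ligands on Au5 at the start include a diisopropyl imidazolylidene carbene. Which atoms move? As drawn, C7-N1 forms while Au5-C7 breaks. The step is the closure of a five-membered ring by a neighbouring heteroatom on a gold-bound alkyne. The whole holds one positive charge in all, with no counterion. In the end drawing, Au5 sits on C3, and N1 keeps H1a and H1b inside the new ring, with the methyl group on C7.

The drawing gives you bonds but leaves the shape open, so put your questions to the path. How far along is the new bond? At the saddle point C7-N1 is 2.26 Å, in the second minimum 1.50 Å. And the old one? At the saddle point Au5-C7 reads 2.66 Å; it is 2.25 Å in the first minimum and 3.02 Å in the second minimum. What happens to C3 meanwhile? In the first minimum Au5-C3 is 2.23 Å, at the transition state 2.09 Å, in the second minimum 2.05 Å. The angle Au5-C3-C7 reads 102° at the saddle, against 75° in the first minimum and 125° in the second minimum. C3-C7 goes from 1.23 Å through 1.26 Å at the saddle point to 1.34 Å. And the carbene carbon C6? The angle C6-Au5-C3 is 178° at the saddle and 177° in the second minimum. Which hydrogen on N1 meets O4? In the first minimum the contact H1b···O4 is 3.6 Å, at the transition state 2.8 Å, in the second minimum 2.1 Å. The distance H1a···O4 goes from 2.2 Å in the first minimum to 2.6 Å in the transition structure and to 2.9 Å in the second minimum.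

Now turn to the energies. OrbMol v2 approximates ωB97M-V/def2-TZVPD; a small network trained at this level on similar steps corrected the electronic energies. Zero-point energy is left out of the electronic energies. Values are gas-phase electronic energy, measured from the starting minimum. How much must you pay to reach the top? The path asks an activation barrier of 12.8 kcal/mol. The path was followed from a single initial conformer. And where do you land? The step ends 10.8 kcal/mol below its start, which leaves a return barrier of 23.6 kcal/mol. The earlier and later steps of the cycle were not calculated.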